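`C[C:7]1(C)[CH:6]=[CH:4][C:1](c2ccc([N+](=O)[O-])cc2)=[CH:3][S:9]1`

Ring as drawn: six atoms, with S9 bonded to C7 on one side and to C3 on the other. C7 is the saturated ring carbon and carries two methyl groups. C1 carries the nitrophenyl group, C3 carries one hydrogen, and C6 and C4 carry one hydrogen each.

The reaction: `C[C:7]1(C)[CH:6]=[CH:4][C:1](c2ccc([N+](=O)[O-])cc2)=[CH:3][S:9]1>>C[C:7](C)=[CH:6]/[CH:4]=[C:1](/c1ccc([N+](=O)[O-])cc1)[CH:3]=[S:9]`

As drawn, from left to right, this step is a six-electron ring opening of a 2H-thiopyran, in which the bond from sulfur to the saturated ring carbon breaks, to an open-chain thiocarbonyl compound with a cis middle double bond.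

Reading across the arrow, S9-C7 is gone from the right-hand side, and the ring with it. In the drawing, S9-C3, C7-C6 and C4-C1 each rise to a double bond. C6-C4 and C1-C3 each drop to a single bond. The two methyl groups stay on C7, and the nitrophenyl group stays on C1.

The saddle point and the minima on both sides were optimised at B3LYP-D3(BJ)/def2-SVP, in the gas phase. Every other level here is a single point on those geometries. How high is the barrier to this opening at the geometry's own level? What does going to B3LYP-D3(BJ)/def2-TZVP do to that barrier? And what does going to M06-2X/6-311+G(d,p) do?

For the energies: unless something else is named, an energy here is an electronic energy at B3LYP-D3(BJ)/def2-SVP in the gas phase, and a barrier is counted from the reactant at its lowest located minimum.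

Start with the change of basis set alone: going from B3LYP-D3(BJ)/def2-SVP to B3LYP-D3(BJ)/def2-TZVP//B3LYP-D3(BJ)/def2-SVP, in electronic energy in the gas phase, moves the barrier, counted from the reactant at its lowest located minimum, by 0.4 kcal/mol, which counts as about the same. Then the level with another functional and another basis set: going from B3LYP-D3(BJ)/def2-SVP to M06-2X/6-311+G(d,p)//B3LYP-D3(BJ)/def2-SVP, in electronic energy in the gas phase, raises the barrier, counted from the reactant at its lowest located minimum, by 5.8 kcal/mol. As for the heights themselves, on the geometries optimised at B3LYP-D3(BJ)/def2-SVP, the saddle point's and those of the minima on both sides, the barrier in electronic energy above the reactant at its lowest located minimum in the gas phase comes to 23.8 kcal/mol at B3LYP-D3(BJ)/def2-SVP, 24.2 kcal/mol at B3LYP-D3(BJ)/def2-TZVP and 29.6 kcal/mol at M06-2X/6-311+G(d,p).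

The other end of the path is still open: what is the reaction energy from the ring to the open chain at each of these levels? The calculation starts from a 13.7 kcal/mol reaction energy in electronic energy between the separate, relaxed molecules of the two sides at B3LYP-D3(BJ)/def2-SVP in the gas phase. Next in the same order comes a 13.3 kcal/mol reaction energy in electronic energy between the separate, relaxed molecules of the two sides at B3LYP-D3(BJ)/def2-TZVP//B3LYP-D3(BJ)/def2-SVP in the gas phase. The third entry is a 17.8 kcal/mol reaction energy in electronic energy between the separate, relaxed molecules of the two sides at M06-2X/6-311+G(d,p)//B3LYP-D3(BJ)/def2-SVP in the gas phase.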